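In the step `N#Cc1ccc([N:2]=[N+:4]=[N-:7])cc1.O=[N+]([O-])[C:1]1=[CH:6]CCC1>>N#Cc1ccc([N:2]2[N:4]=[N:7][C@:1]3([N+](=O)[O-])CCC[C@H:6]23)cc1`, the bonds to be made are N2-C6 and N7-C1. N2 is the azide nitrogen attached to the benzene ring, and N7 is the azide's terminal nitrogen. C1 is the alkene carbon that carries the nitro group, and C6 is the alkene carbon that carries a hydrogen. Two bonds form and no atom leaves either molecule, while C6-C1 and N2-N4 each drop to a single bond. As drawn, from left to right, this step is a 1,3-dipolar cycloaddition of an azide to an alkene. The product holds a new five-membered ring of three nitrogens and two carbons, and this ring shares the C6-C1 bond with the original five-membered carbocycle. C1 keeps the nitro group, C6 keeps its hydrogen, and the cyano group stays on the benzene ring, para to N2.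

The saddle point on the way to this product and the minima on both sides were optimised at B3LYP-D3(BJ)/def2-SVP. Every further level here is a single point on those optimised structures. Three questions are open. How high is the barrier at the level of the optimisation? What does each further level give for the same saddle point? And what becomes of the reaction energy from one level to the next? Energies are given in electronic energy at B3LYP-D3(BJ)/def2-SVP in the gas phase and a barrier is counted from the separated molecules, unless something else is named. For the addition of `N#Cc1ccc(N=[N+]=[N-])cc1` to `O=[N+]([O-])C1=CCCC1`, the calculation gives a 10.3 kcal/mol barrier in electronic energy above the separated molecules at B3LYP-D3(BJ)/def2-SVP in the gas phase. Closing the ring comes with a reaction energy that comes to -30.6 kcal/mol in electronic energy between the separate, relaxed molecules of the two sides at B3LYP-D3(BJ)/def2-SVP in the gas phase.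

The first single point uses M06-2X/def2-TZVP. For the same saddle point, the result is an 18.5 kcal/mol barrier in electronic energy above the separated molecules at M06-2X/def2-TZVP//B3LYP-D3(BJ)/def2-SVP in the gas phase. Set against B3LYP-D3(BJ)/def2-SVP, M06-2X/def2-TZVP//B3LYP-D3(BJ)/def2-SVP raises the barrier, counted from the separated molecules, by 8.2 kcal/mol; both barriers are in electronic energy in the gas phase. The two sides of the step are separated by a reaction energy that comes to -29.4 kcal/mol in electronic energy between the separate, relaxed molecules of the two sides at M06-2X/def2-TZVP//B3LYP-D3(BJ)/def2-SVP in the gas phase.

The second single point uses PBE0-D3(BJ)/def2-TZVP. Here the saddle point stands at a 13.7 kcal/mol barrier in electronic energy above the separated molecules at PBE0-D3(BJ)/def2-TZVP//B3LYP-D3(BJ)/def2-SVP in the gas phase. The two sides of the step are separated by a reaction energy that comes to -32.2 kcal/mol in electronic energy between the separate, relaxed molecules of the two sides at PBE0-D3(BJ)/def2-TZVP//B3LYP-D3(BJ)/def2-SVP in the gas phase. Set against B3LYP-D3(BJ)/def2-SVP, PBE0-D3(BJ)/def2-TZVP//B3LYP-D3(BJ)/def2-SVP raises the barrier, counted from the separated molecules, by 3.4 kcal/mol; both barriers are in electronic energy in the gas phase.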